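`C[CH2:7]/[CH:4]=[CH:2]\[CH:9]=[CH2:3]>>C/[CH:7]=[CH:4]/[CH:2]=[CH:9]\[CH3:3]`

`c1ccc([CH2:7]/[CH:4]=[CH:2]\[CH:9]=[CH2:3])cc1>>c1ccc(/[CH:7]=[CH:4]/[CH:2]=[CH:9]\[CH3:3])cc1`

The two reactions shown share their class: either one, taken from left to right as drawn, is a [1,5]-sigmatropic hydrogen shift.

The methyl member and the phenyl member share the same five-carbon chain, C7, C4, C2, C9 and C3, and the same bond changes along it. On the left-hand side of each stands a diene with a methylene end at C3 and, at the other end of the chain, a saturated carbon, C7, that carries H7. On the right-hand side of each stands another diene, with C3 as a carbon bearing three hydrogens and C7 as an alkene carbon. Read side against side, the right-hand side has the new bond H7-C3, and H7-C7 is lost. C7-C4 rises to a double bond and C2-C9 rises to a double bond, while C4-C2 drops to a single bond and C9-C3 drops to a single bond. The one group that changes is the substituent on C7: the methyl member carries a methyl group there, the phenyl member a phenyl group. On both sides of each reaction, that group is bonded directly to C7, an atom whose bonds change. C3 lies four bonds along the chain from C7.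

Reactants and products keep their gas-phase structures, and the solvent model is applied to these in a single-point calculation; a reaction energy is, for both members, the difference between the reactant and the product, each at its lowest located minimum, left-hand side subtracted from right-hand side; the reaction energies compared are electronic ones, from the single level B3LYP-D3(BJ)/def2-SVP; lower means further towards the negative; at 1.0 kcal/mol or less apart, two reaction energies are too close to call.

The methyl member has a reaction energy of -3.7 kcal/mol in the gas phase, the phenyl member one of -7.4 kcal/mol; the two differ by 3.7 kcal/mol, with the phenyl member the lower.

In a conductor-like polarizable continuum model of toluene the methyl member shows a reaction energy of -3.7 kcal/mol, the phenyl member one of -7.5 kcal/mol: a difference of 3.8 kcal/mol, and the phenyl member lies lower.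

On paper, the phenyl member's reaction forwards and the methyl member's backwards add up to an exchange, whose energy is the phenyl member's reaction energy less the methyl member's.

The step from the gas phase to the conductor-like model of toluene changes the reaction energy of the methyl member by 0.0 kcal/mol and that of the phenyl member by -0.1 kcal/mol; the difference was -3.7 kcal/mol and becomes -3.8 kcal/mol: a change of 0.1 kcal/mol.

The count for this class covers 146 pairs built from 105 reactions: signs aside, the median is 0.2 kcal/mol for a reaction energy's shift and 0.2 kcal/mol for a difference's change, and 0.4 kcal/mol bounds the change in eight pairs out of ten; a lower member is named in the gas phase in 81 pairs; in the conductor-like model of toluene that member stays lower in 71, gives way in none, and the call is too close in 10; this pair is part of that count.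

In the case of one more pair from this class, the difference in the gas phase serves as the estimate in the conductor-like model of toluene, to within 0.4 kcal/mol eight times out of ten; in 71 of the 81 ranked pairs the lower member stays the same; for a single reaction energy the median shift, 0.2 kcal/mol, is not above the 0.2 kcal/mol by which a difference changes; agreement between the two settings is counted; the accuracy of the continuum model is a separate matter.

This pair: a change of 0.1 kcal/mol in the difference, within the 0.4 kcal/mol that covers eight pairs in ten; in the gas phase as in the conductor-like model of toluene, the lower reaction energy belongs to the phenyl member.

How often such an estimate holds was counted on some computed cases of the class; for further cases it may hold less often.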